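Student: The same isoxazole ring closes to a bicycle in two calculated paths; what sets the two apart, and how high is each barrier?

Tutor: Begin with the fact that the two paths are one and the same reaction. Any gap between their numbers comes only from the shapes of the structures computed, not from the hand in which the product is drawn. Both paths start from `C[c:8]1[n:5]o[c:3](N)[c:6]1C`, a five-membered ring in which the oxygen sits between N5 and C3. C3 carries the amino group, and C6 and C8 each carry a methyl group. In both paths the list of changing bonds is identical. A new bond C3-N5 forms across the ring. Along with it, C3-C6 drops to a single bond, C8-C6 rises to a double bond, and C8-N5 drops to a single bond. The oxygen stays attached to both C3 and N5, so the new bond closes a three-membered ring of C3, N5 and oxygen, fused to a four-membered ring of C3, C6, C8 and N5.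

What differs, then? Nothing in the chemistry, only the stereo mark drawn at C3, which becomes a stereocentre once it holds four different neighbours. Path 1 is drawn as leading to `CC1=C(C)[C@@]2(N)ON12`, written in full as `C[c:8]1[n:5]o[c:3](N)[c:6]1C>>C[C:8]1=[C:6](C)[C@@:3]2(N)O[N:5]12`. Path 2 is drawn as leading to `C[C:8]1=[C:6](C)[C@:3]2(N)O[N:5]12`. The two drawn products differ in the stereo descriptor at C3 and in nothing else. They are mirror images, and the hand drawn is arbitrary: the isoxazole is achiral, so the reaction gives both enantiomers.

That leaves a handful of questions. Where along each path does the saddle point lie? Do the reacting atoms carry different charges in the two saddle points? How high is each barrier, and how much energy is stored in each product?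

On the position, the transition state is central in both paths. Before the charges, a word on definitions: by bond order is meant the Wiberg bond order in the IAO basis, by charge the IAO charge, at B3LYP-D3(BJ)/def2-SVP. For the two atoms that join, the two paths are about the same in the charge on C3 and the charge on N5, all at the transition state.

Now the energies, and the convention comes with them: energies are given in electronic energy at ωB97M-V/def2-TZVP//B3LYP-D3(BJ)/def2-SVP in the gas phase, unless something else is named, and a barrier is counted from the minimum at the reactant end of the path. In the calculation, the barrier in electronic energy above the minimum at the reactant end of the path at ωB97M-V/def2-TZVP//B3LYP-D3(BJ)/def2-SVP in the gas phase on path 1, 76.2 kcal/mol, and that on path 2, 76.2 kcal/mol, are about the same. The saddle point of path 1 also shows a barrier on path 1 of 79.3 kcal/mol in electronic energy above the minimum at the reactant end of the path at B3LYP-D3(BJ)/def2-SVP in the gas phase. Path 2 has a barrier on path 2 of 79.3 kcal/mol in electronic energy above the minimum at the reactant end of the path at B3LYP-D3(BJ)/def2-SVP in the gas phase.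

What about the product side? For the two bicycles, the reaction energy in electronic energy between the minima at the two ends of the path at ωB97M-V/def2-TZVP//B3LYP-D3(BJ)/def2-SVP in the gas phase on path 1, 63.8 kcal/mol, and that on path 2, 63.8 kcal/mol, are about the same.

You also asked for the gap itself. Set side by side, the barrier in electronic energy above the minimum at the reactant end of the path at ωB97M-V/def2-TZVP//B3LYP-D3(BJ)/def2-SVP in the gas phase of path 2 and that of path 1 lie 0.0 kcal/mol apart, which counts as about the same. As for a verdict between them, path 2 and path 1 are the same reaction, so there is no winner to name.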